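The alkyne `C[C:3]#[C:1]c1cccc(C#N)c1` carries a methyl group on C3 and, on C1, a phenyl ring with a cyano group meta to the triple bond. The nitrile imine `[CH:5]#[N+:4][NH-:6]` has one hydrogen on C5 and one on N6, with N4 between those two atoms. Drawn as one step, the reaction is `[CH:5]#[N+:4][NH-:6].C[C:3]#[C:1]c1cccc(C#N)c1>>C[c:3]1[nH:6][n:4][cH:5][c:1]1-c1cccc(C#N)c1`. The step drawn here, read from left to right, is a 1,3-dipolar cycloaddition of a nitrile imine to an alkyne. Bonds C5-C1 and N6-C3 form, and the product holds a ring of five atoms with the methyl group on C3 and the aryl ring on C1.

From the structures one would expect an internal alkyne to be sluggish next to a terminal one, and the barrier should exceed that of the parent dipole with acetylene. The forecaster reasoned that the cyano group would act mainly inductively and trim the barrier slightly. On the energy of the whole step, the forecaster reasoned that two pi bonds would be traded for two strong sigma bonds and an aromatic heterocycle. It reasoned that the charge-separated dipole was high in energy and would release that energy on ring closure.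

How high is the climb? Unless the sentence names something else, read every energy as electronic energy at ωB97M-V/def2-TZVP on geometries from B3LYP-D3(BJ)/def2-SVP in the gas phase and every barrier as measured from the separated molecules. The saddle point lies at a 10.5 kcal/mol barrier in electronic energy above the separated molecules at ωB97M-V/def2-TZVP//B3LYP-D3(BJ)/def2-SVP in the gas phase. The blind forecast of 14.0 kcal/mol for the barrier in electronic energy above the separated molecules at ωB97M-V/def2-TZVP//B3LYP-D3(BJ)/def2-SVP in the gas phase came out 3.5 kcal/mol too high.

That figure is the bare electronic one, and the other kinds of energy can now be taken in turn. Zero-point energy comes in next, with an 11.6 kcal/mol barrier in electronic energy with zero-point energy above the separated molecules at ωB97M-V/def2-TZVP//B3LYP-D3(BJ)/def2-SVP in the gas phase. Enthalpy brings an 11.0 kcal/mol barrier in enthalpy above the separated molecules at ωB97M-V/def2-TZVP//B3LYP-D3(BJ)/def2-SVP in the gas phase. Free energy brings a 24.4 kcal/mol barrier in free energy (harmonic, 1 atm) above the separated molecules at ωB97M-V/def2-TZVP//B3LYP-D3(BJ)/def2-SVP in the gas phase.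

The treatment of low modes after Grimme places each vibration's entropy between that of a harmonic oscillator and that of a free rotor, the closer to the rotor the softer the vibration, and it leaves zero-point energy and enthalpy harmonic. This treatment yields a 24.2 kcal/mol barrier in free energy (low modes after Grimme, 1 atm) above the separated molecules at ωB97M-V/def2-TZVP//B3LYP-D3(BJ)/def2-SVP in the gas phase. The standard state is the remaining choice. A change of standard state leads to a 22.5 kcal/mol barrier in free energy (harmonic, 1 M) above the separated molecules at ωB97M-V/def2-TZVP//B3LYP-D3(BJ)/def2-SVP in the gas phase. With the low modes treated after Grimme, the same change leads to a 22.3 kcal/mol barrier in free energy (low modes after Grimme, 1 M) above the separated molecules at ωB97M-V/def2-TZVP//B3LYP-D3(BJ)/def2-SVP in the gas phase.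

All of these values count from the separated molecules. The two partners also form a complex, and this minimum at the reactant end of the path is a second starting point. From there the climb comes out as a 14.5 kcal/mol barrier in electronic energy above the complex of the two partners at ωB97M-V/def2-TZVP//B3LYP-D3(BJ)/def2-SVP in the gas phase. The matching free-energy count is a 16.7 kcal/mol barrier in free energy (low modes after Grimme, 1 M) above the complex of the two partners at ωB97M-V/def2-TZVP//B3LYP-D3(BJ)/def2-SVP in the gas phase.

What remains is where the step leads. The path shows a reaction energy that comes to -101.4 kcal/mol in electronic energy between the minima at the two ends of the path at B3LYP-D3(BJ)/def2-SVP in the gas phase. The step has a reaction energy that comes to -105.3 kcal/mol in electronic energy between the minima at the two ends of the path at ωB97M-V/def2-TZVP//B3LYP-D3(BJ)/def2-SVP in the gas phase. The two sides have a reaction energy that comes to -109.5 kcal/mol in electronic energy between the separate, relaxed molecules of the two sides at ωB97M-V/def2-TZVP//B3LYP-D3(BJ)/def2-SVP in the gas phase. The blind forecast of -80.0 kcal/mol for the reaction energy in electronic energy between the separate, relaxed molecules of the two sides at ωB97M-V/def2-TZVP//B3LYP-D3(BJ)/def2-SVP in the gas phase came out 29.5 kcal/mol too high.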